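I begin with the drawing: `C[N:3]=[N+:6]=[N-:5].O=[N+]([O-])c1cccc([C:4]#[CH:8])c1>>C[n:3]1[n:6][n:5][cH:8][c:4]1-c1cccc([N+](=O)[O-])c1`. On the left stands an azide chain, N3, N6, N5, with a methyl group on N3. Beside it stands an alkyne, C4 and C8. C4 carries the ring with the nitro group, and C8 carries a hydrogen. I commit to the new bonds now: N3-C4 forms and N5-C8 forms. The product is a ring of five atoms. The other member starts from `C=C[N:3]=[N+:6]=[N-:5]` and the same alkyne. One thing differs: a vinyl group stands where the methyl group stood. That group sits directly on N3, an atom that gains a bond in this step.

What would one expect from the structures? The forecaster thought a methyl group would only donate weakly by induction. The forecaster reasoned that a vinyl group would conjugate with the azide system. It reasoned that this conjugation would bring both frontier orbitals of the azide closer to those of the alkyne. The forecaster argued that narrowing both gaps should help. The forecaster thought the vinyl group would also stabilize the charge developing at the transition state. The forecaster expected a cost as well: some ground-state conjugation would be lost as N3 bends toward C4. The forecaster judged such costs to be smaller than the electronic gain. The forecaster concluded that the vinyl member should have the lower barrier, and it guessed a figure for the gap.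

Energies are given in electronic energy at ωB97M-V/def2-TZVP//B3LYP-D3(BJ)/def2-SVP in the gas phase and a barrier is counted from the separated molecules, unless something else is named. On the direction, the blind forecast that the vinyl member would have the lower barrier does not hold: the barrier in electronic energy above the separated molecules at ωB97M-V/def2-TZVP//B3LYP-D3(BJ)/def2-SVP in the gas phase for the methyl member, 18.6 kcal/mol, is lower than that for the vinyl member, 19.8 kcal/mol. The blind forecast of 1.0 kcal/mol for the gap by which the vinyl member would lie below the other, both barriers taken in electronic energy above the separated molecules at ωB97M-V/def2-TZVP//B3LYP-D3(BJ)/def2-SVP in the gas phase, came out 2.2 kcal/mol too large. I note the gap plainly: the barrier in electronic energy above the separated molecules at ωB97M-V/def2-TZVP//B3LYP-D3(BJ)/def2-SVP in the gas phase of the vinyl member lies 1.2 kcal/mol above that of the methyl member.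

Now I go to the transition states. The bond orders are of Wiberg's kind, in the IAO basis, at B3LYP-D3(BJ)/def2-SVP. The changed group stands on N3. The bond to ask about is therefore N3-C4, and then its partner N5-C8. I take the methyl member alone for a moment: at the transition state of the methyl member, N5-C8 and N3-C4 are about equally far along. Next I set the two members side by side, bond by bond: the two members are about the same in the mean share of their change in bond order that the two forming bonds have made, the share of its change in bond order that N3-C4 has made, the share of its change in bond order that N5-C8 has made and the synchronicity, all at the transition state. I also place each saddle point on its path: the transition state is early in both members.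

Where does the step end? I read both products now. The reaction energy in electronic energy between the separate, relaxed molecules of the two sides at ωB97M-V/def2-TZVP//B3LYP-D3(BJ)/def2-SVP in the gas phase for the methyl member, -74.5 kcal/mol, is lower than that for the vinyl member, -70.4 kcal/mol.

One last look at the two barriers. The barrier in electronic energy above the separated molecules at B3LYP-D3(BJ)/def2-SVP in the gas phase for the methyl member, 13.0 kcal/mol, and that for the vinyl member, 13.4 kcal/mol, are about the same.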